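In `COC(=O)[N-:8][N+:2](C)=[CH2:1].C[C:5](C=O)=[CH2:3]>>COC(=O)[N:8]1[N:2](C)[CH2:1][CH2:3][C@:5]1(C)C=O`, N8 carries the ester group and a formal negative charge, N2 carries a methyl group and a formal positive charge, and C1 is a methylene end doubly bonded to N2. N2 stands between C1 and N8, so these three atoms form one connected unit. On the other molecule, C3 is a methylene end doubly bonded to C5, and C5 bears a methyl group and a formyl group. As drawn, from left to right, this step is a 1,3-dipolar cycloaddition of an azomethine imine to an alkene. Partner A is `[CH2:1]=[N+:2](C)[N-:8]C(=O)OC`, which bears C1, N2 and N8, and partner B is `[CH2:3]=[C:5](C)C=O`, which bears C3 and C5.

Two bonds form, C1-C3 and N8-C5. C1-N2 drops to a single bond and C3-C5 drops to a single bond. The product is a five-membered ring with two adjacent nitrogen atoms. In it, C5 is bonded to N8, C3, the methyl carbon and the formyl carbon.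

With unsymmetrical partners, one would expect the two bonds to form in one step at different paces. C1-C3 should be the further along at the transition state, since it joins two methylene carbons. N8-C5 should trail at a longer separation, since it must form at a carbon carrying a methyl and a formyl group. The forecaster reasoned that losing the conjugation of the formyl group with the alkene would hold this contact back too. The carbonyl group should still stabilise charge developing at C5, which would help the barrier. The forecaster judged that the dipole should react readily once the complex has formed.

The transition state, exo and with the formyl group s-cis to the reacting alkene, has a single imaginary frequency of 305i cm-1. The path runs in one stage. The saddle point shows 2.14 Å for C1-C3 and 2.43 Å for N8-C5 at the transition state. The finished ring has a C1-C3 distance of 1.53 Å at the product end of the path and an N8-C5 distance of 1.49 Å. The blind forecast of 2.15 Å for C1-C3 at the transition state proved 0.01 Å too long, which counts as a hit. On the second distance, the forecast of 2.45 Å for N8-C5 proved 0.02 Å too long, which counts as a hit.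

How far has each bond come? Charges are IAO charges and bond orders are Wiberg bond orders in the IAO basis, at B3LYP-D3(BJ)/def2-SVP. The new bonds stand at a bond order of 0.40 for C1-C3 at the transition state and a bond order of 0.19 for N8-C5. The two old double bonds stand at a bond order of 1.38 for C1-N2 and a bond order of 1.50 for C3-C5. C1-C3 has covered 40% of the way to its product bond order, and N8-C5 has covered 20% of the way to its product bond order. C1-C3 makes up 87% of the stretching of the two forming bonds in the imaginary mode. Along the path C1-C3 changes before N8-C5. The blind forecast that C1-C3 would be further along than N8-C5 at the transition state holds: at the transition state, C1-C3 is further along than N8-C5. The transition state is early, and the two forming bonds have made 30% of their change in bond order on average at the transition state.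

Which partner gives electrons? The gap from the HOMO of partner A to the LUMO of partner B at B3LYP-D3(BJ)/def2-SVP, 4.2 eV, is smaller than the gap from the HOMO of partner B to the LUMO of partner A at B3LYP-D3(BJ)/def2-SVP, 5.5 eV. At the saddle point, partner A has given up 0.05 e of charge at the transition state, and partner B has taken up 0.05 e of charge at the transition state.

What does it cost to bend each partner into shape, and how high is the step? Unless something else is named, an energy here is an electronic energy at ωB97M-V/def2-TZVP on geometries from B3LYP-D3(BJ)/def2-SVP in the gas phase and a barrier is counted from the complex of the two partners. The electronic distortion energy of partner A at B3LYP-D3(BJ)/def2-SVP in the gas phase, 9.2 kcal/mol, and that of partner B, 9.8 kcal/mol, are about the same. The calculation finds an electronic interaction energy of -21.8 kcal/mol between the two distorted partners at the transition state at B3LYP-D3(BJ)/def2-SVP in the gas phase. The step itself has a barrier of 11.9 kcal/mol in electronic energy above the complex of the two partners at ωB97M-V/def2-TZVP//B3LYP-D3(BJ)/def2-SVP in the gas phase. The blind forecast of 12.0 kcal/mol for the barrier in electronic energy above the complex of the two partners at ωB97M-V/def2-TZVP//B3LYP-D3(BJ)/def2-SVP in the gas phase proved 0.1 kcal/mol too high, which counts as a hit. The path ends with a -38.9 kcal/mol reaction energy in electronic energy between the minima at the two ends of the path at ωB97M-V/def2-TZVP//B3LYP-D3(BJ)/def2-SVP in the gas phase.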